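A: The forecaster had the two drawn structures, the bonds that change, and the name of the method. It had no number. The reactant is `CC1O[CH:6]([OH:3])[CH2:9]O[C:4]1=[O:5]`, the product `CC(O[CH:6]=[O:3])[C:4]1([OH:5])O[CH2:9]1`.

B: What do the drawings alone say?

A: Two bonds form and two bonds break. C9-C4 forms and O5-H3 forms. C6-C9 breaks and O3-H3 breaks. In the product C6-O3 is drawn as a double bond, and C4-O5 is drawn as a single bond. The reacting atoms make a ring of six atoms at the saddle point. The product holds a ring of three atoms that contains C4 and C9.

B: And what did the forecaster make of that?

A: The forecaster reasoned that the methylene carbon shifts from one carbon to the other while the proton changes oxygens. It thought that nothing in the molecule would make this cheap. The forecaster judged the methyl group to be a spectator. It reasoned that the small ring would leave the product well above the reactant in energy.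

B: So what look of the transition state did it expect?

A: It expected a transition state close to the product. The forming carbon-carbon bond should then be the shorter of the two partial carbon-carbon bonds, though the forecaster thought the two would not differ greatly. For the barrier it expected the height that it held to belong to shifts in neutral molecules that also build a small ring.

B: Now the geometry at the saddle point.

A: The calculation gives C9-C4 measuring 1.72 Å at the transition state and C6-C9 measuring 2.21 Å. The two lengths differ more than the forecaster expected. The proton sits between its two oxygens, with O3-H3 measuring 1.10 Å and O5-H3 measuring 1.37 Å.

B: Lengths of unlike bonds are awkward to set side by side. Is there another gauge?

A: Bond orders. A word on terms: by bond order is meant the Wiberg bond order in the IAO basis, by charge the IAO charge, at B3LYP-D3(BJ)/def2-SVP on the data set's geometries. For the carbon pair the calculation gives C9-C4 with a bond order of 0.54 at the transition state and C6-C9 with a bond order of 0.33. For the proton: the bond order of O5-H3 at the transition state, 0.30, is smaller than that of C9-C4, 0.54, and the bond order of C6-C9 at the transition state, 0.33, is smaller than that of O3-H3, 0.56.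

B: How far has each bond come, as a share of its own change?

A: For the carbon-carbon bonds, C9-C4 stands at 56% of its change in bond order at the transition state, and C6-C9 stands at 66% of its change in bond order. For the proton, at the transition state, O3-H3 and O5-H3 are about equally far along. Against the carbon skeleton, at the transition state, C9-C4 is further along than O5-H3, and at the transition state, C6-C9 is further along than O3-H3.

B: And over all four?

A: The calculation finds that the four forming and breaking bonds have made 49% of their change in bond order on average at the transition state.

B: What of the two carbon-oxygen bonds?

A: The saddle point shows C6-O3 with a bond order of 1.34 and C4-O5 with a bond order of 1.38.

B: Then the energies. On what footing?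

A: The convention is this: unless something else is named, an energy here is an electronic energy at B3LYP-D3/TZVP in the gas phase, and a barrier is counted from the reactant as the data set optimised it on its own. The energies are the RGD1 data set's own, at B3LYP-D3/TZVP; the set assigned the saddle point to this reaction with a trained classifier and reports no path followed from it at a DFT level; bond orders and charges are ours, at B3LYP-D3(BJ)/def2-SVP on the data set's geometries.

B: How high is the climb?

A: The calculation gives a barrier of 67.9 kcal/mol in electronic energy at B3LYP-D3/TZVP in the gas phase (above the reactant as the data set optimised it on its own).

B: And the two sides against each other?

A: It gives a reaction energy of 16.2 kcal/mol in electronic energy at B3LYP-D3/TZVP in the gas phase (between the molecules of the two sides, each as the data set optimised it on its own). For the back reaction it gives a reverse barrier of 51.7 kcal/mol in electronic energy at B3LYP-D3/TZVP in the gas phase (above the product as the data set optimised it on its own).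

B: Go through the guesses one at a time. The barrier?

A: On the height: the blind forecast of 56.0 kcal/mol for the barrier in electronic energy at B3LYP-D3/TZVP in the gas phase (above the reactant as the data set optimised it on its own) came out 11.9 kcal/mol too low.

B: The place of the transition state?

A: On that point, the blind forecast that the transition state would be late does not hold: this is a central transition state.

B: The forming carbon-carbon bond?

A: On its length, the blind forecast of 2.00 Å for C9-C4 at the transition state came out 0.28 Å too long.

B: And the breaking one?

A: There, the forecast of 2.10 Å for C6-C9 came out 0.11 Å too short, which counts as a hit.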